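I start with the bonds. `[Rh+2:6]<-1<-2<-3<-4(<-[cH]5[cH-]1[cH]2[cH]4[cH]35)(<-[n:4]1c(-c2cc3sc(NC(C)=O)nc3c[cH:3]2)ccnc1Oc1ccccc1)[O:1]C(=[O:5])C(C)(C)C>>[Rh+2:6]<-1<-2<-3<-45(<-[O:1]=C([OH:5])C(C)(C)C)(<-[n:4]6c(Oc7ccccc7)nccc6-c6cc7c(c[c:3]65)nc(NC(=O)C)s7)<-[cH-]5[cH]4[cH]3[cH]1[cH]25` By the drawing, Rh6-C3 and H3-O5 form, and C3-H3 breaks. What happens here is a carbon-hydrogen cleavage at rhodium in which a bound carboxylate takes the hydrogen. Now I read the metal. At the start Rh6 holds cyclopentadienyl and pivalate. N4 of the pyrimidine ring sits on Rh6 as well. The pivalate holds on through O1, and its carbonyl oxygen, O5, stays off the metal. A phenoxy group sits on the ring carbon beside N4. Where is H3? It sits on C3, a carbon of the benzene ring fused to the thiazole ring. C3 stands next to the ring carbon that carries the pyrimidine. At the start C3 touches Rh6, though the drawing shows no bond. The new bond closes a five-membered ring that holds Rh6, N4 and C3. The system carries a single positive charge, and no counterion was included. A neural network potential named OrbMol v2 gave both energies and geometries.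

Working blind, with the drawing, the type of step and a note on the start but no number, the forecaster reasoned that much of the cost of bringing the arene in had already been paid, leaving the turn of the ring edge toward the metal and the swing of O5 onto H3. It took the cationic, electron-poor metal to acidify H3 and the electron-rich pivalate to serve as a good internal base, and that pair pointed to a concerted, fairly low saddle. It judged that the phenoxy group would crowd the metal and resist bringing the aryl and pyrimidine rings into one plane, adding a little cost, while the fused thiazole ring and the neighbouring ring hydrogen would matter little. For the end of the step it weighed the strong metal-aryl bond and the new acid kept on the metal against the lost metal-oxygen bond, the broken carbon-hydrogen bond and leftover strain, and it settled on a step slightly downhill. At the saddle it pictured the metal-carbon bond almost fully formed and the carbon-hydrogen bond clearly stretched, with the proton about midway in its transfer.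

Now the calculation, geometry first. How far has the metal come? Before the step Rh6-C3 is 2.47 Å, at the saddle point 2.20 Å, after the step 2.02 Å. The forecast of 2.15 Å for Rh6-C3 at the saddle proved 0.05 Å too short. And the hydrogen on its way out? C3-H3 goes from 1.08 Å before the step to 1.28 Å in the transition structure. On C3-H3 in the transition structure the forecaster gave 1.36 Å, which is 0.08 Å too long. Where does H3 end up? H3-O5 goes from 1.41 Å at the saddle to 0.98 Å after the step. The angle C3-H3-O5 is 161° at the saddle. I check the other bonds at the metal. Rh6-O1 goes from 2.03 Å before the step to 2.07 Å in the transition state and to 2.13 Å after the step. Before the step Rh6-N4 is 2.11 Å, at the transition state 2.09 Å, after the step 2.09 Å. The angle N4-Rh6-C3 moves from 78° at the transition state to 79° after the step. After the step O5 carries the former H3, and the new acid stays on Rh6 through O1.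

Now the energies. OrbMol v2 approximates ωB97M-V/def2-TZVPD; a small network trained at that level on like steps corrected the electronic energies. The barrier is counted from the form with one free carboxylate arm, not from the chelate. The measure is gas-phase electronic energy, from the starting minimum. I read a 7.2 kcal/mol barrier. The path started from one initial conformer. For the barrier the guess was 12.0 kcal/mol, 4.8 kcal/mol too high. The step ends 13.9 kcal/mol below its start. I also note 21.1 kcal/mol for the reverse step. The guess of -2.0 kcal/mol for the end minus the start turned out 11.9 kcal/mol too high. Zero-point energy is missing from the electronic energies, and a hydrogen moves in this step.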